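`O=[c:3]1[o:2][n:9][c:5](-[c:6]2ccoc2)[o:8]1`

C6-N9, C6-C5, N9-O2 and C3-O8 are the bonds to be made and broken in `O=[c:3]1[o:2][n:9][c:5](-[c:6]2ccoc2)[o:8]1>>O=[C:3]=[O:2].c1c[c:6]([N:9]=[C:5]=[O:8])co1`. As drawn, from left to right, this step is a loss of carbon dioxide from a dioxazolone to an isocyanate (the Lossen type).

What stands on each side? The reactant `O=[c:3]1[o:2][n:9][c:5](-[c:6]2ccoc2)[o:8]1` holds two rings of five atoms each, the dioxazolone ring and a furan ring. In the dioxazolone ring, C3 lies between O2 and O8 and carries an exocyclic oxygen as a carbonyl group. N9 is bonded to O2, and C5 lies between N9 and O8. C5 also bears the furan ring through C6, a ring carbon with no hydrogen, one atom away from the furan oxygen. On the product side stand carbon dioxide `O=[C:3]=[O:2]`, made of C3, O2 and the carbonyl oxygen, and the furyl isocyanate `[O:8]=[C:5]=[N:9][c:6]1ccoc1`, in which the atoms run C6, N9, C5, O8.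

Which bonds are new, and which are gone? C6-N9 is the one new bond: C6 passes from C5 to N9, and the furan ring ends up on nitrogen. C6-C5 breaks, N9-O2 breaks and C3-O8 breaks.

What becomes of the two ring oxygens? O2-C3 rises to a double bond in carbon dioxide, and C5-O8 rises to a double bond in the isocyanate.

Each reaction energy is taken between the separate, relaxed molecules of the two sides; the geometries come from B3LYP-D3(BJ)/def2-SVP and stay the same at both levels; electronic energies in the gas phase are used throughout. From B3LYP-D3(BJ)/def2-SVP to B3LYP-D3(BJ)/def2-TZVP this step's reaction energy goes from -38.7 kcal/mol to -42.0 kcal/mol: a shift of -3.3 kcal/mol. Among the 256 steps counted for this class, the shift has its median at -3.9 kcal/mol; -4.5 kcal/mol to -3.5 kcal/mol holds eight of ten; among those counted, this step lies over that span. On a further step of the class, its reaction energy at B3LYP-D3(BJ)/def2-SVP less 3.9 kcal/mol stands for the one at B3LYP-D3(BJ)/def2-TZVP; 0.6 kcal/mol is the margin, that span's farthest reach from its median; that margin is on the change of level alone. Applied to this step, the rule turns -38.7 kcal/mol into -42.6 kcal/mol (less 3.9 kcal/mol), where B3LYP-D3(BJ)/def2-TZVP gives -42.0 kcal/mol, 0.6 kcal/mol away, inside the margin; since the margin is the span's longer side, a step beyond the end nearer the median can still lie inside it.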